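Which bonds between the labelled atoms have to be broken and made in `COC(=O)C[C@:6]1(C)[CH2:5][O:4][C:1]1=O>>COC(=O)C[C:6](C)=[C:1]=O.[CH2:5]=[O:4]`? The step drawn here, read from left to right, is a [2+2] cycloreversion of a beta-lactone to a ketene and a carbonyl compound. Two bonds break, C6-C5 and O4-C1. The drawing joins no pair of atoms that stand apart in the reactant; what is new on the product side lies between partners already bonded there. C6-C1 rises to a double bond, and C5-O4 rises to a double bond. The reactant is a lactone whose four-membered ring holds three carbons and one oxygen. C1 is its carbonyl carbon, with a double bond to an oxygen outside the ring. C5 is a methylene carbon with two hydrogens. C6 is a stereocentre as drawn, and it carries a methyl group and a methylene group that bears the methyl ester. Two separate molecules stand on the product side. One is the ketene, in which C6 has those two substituents and only one further neighbour, C1, and C1 has a double bond to each of its two neighbours; the stereocentre of the reactant is gone. The other is formaldehyde, made up of C5 with its two hydrogens and O4. One set of geometries, optimised at B3LYP-D3(BJ)/def2-SVP, serves both levels; by reaction energy is meant the difference between the separate, relaxed molecules of the two sides; the comparison is of electronic energies in the gas phase. From B3LYP-D3(BJ)/def2-SVP to B3LYP-D3(BJ)/def2-TZVP this step's reaction energy goes from 40.6 kcal/mol to 35.0 kcal/mol, a shift of -5.6 kcal/mol. Over 167 counted steps of this class, the median shift is -5.9 kcal/mol, with eight of ten between -7.3 kcal/mol and -5.4 kcal/mol; this step is among those counted and lies inside that span. For a further step of this class, take 5.9 kcal/mol off the value at B3LYP-D3(BJ)/def2-SVP, and the result estimates that step's reaction energy at B3LYP-D3(BJ)/def2-TZVP, allowing 1.4 kcal/mol, that span's farthest reach from its median; the margin is on the shift between the two levels alone, not on how accurate either level is. Applied to this step, the rule turns 40.6 kcal/mol into 34.7 kcal/mol (less 5.9 kcal/mol); the calculation at B3LYP-D3(BJ)/def2-TZVP has 35.0 kcal/mol, 0.3 kcal/mol away, inside the margin. On the same geometries the more reliable ωB97M-V/def2-TZVP gives this step a reaction energy of +42.1 kcal/mol.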